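The question: how high is the barrier of the step `CO/[CH:5]=[CH:4]/[CH:7]=[CH2:9].c1cncc(C[CH:6]=[O:8])c1>>CO[C@H:5]1[CH:4]=[CH:7][CH2:9][O:8][C@@H:6]1Cc1cccnc1`, and what does its transition state look like?

All the forecaster could see were the structures, the bonds that change, the level and the medium; no number of the calculation reached it. The step drawn here, read from left to right, is a hetero-Diels-Alder reaction of a diene with a heterodienophile. Partner A is `[CH2:9]=[CH:7]/[CH:4]=[CH:5]/OC`, which bears C4, C5, C7 and C9, and partner B is `[O:8]=[CH:6]Cc1cccnc1`, which bears C6 and O8. Reading the drawing, C5 carries the methoxy group at one end of the diene and C9 is its methylene end, while C6 is the aldehyde carbon and O8 its oxygen. Two bonds form, C5-C6 and C9-O8, and a six-membered ring closes through C5, C4, C7, C9, O8 and C6. C4-C7 rises to a double bond, while C5-C4, C7-C9 and C6-O8 each drop to a single bond.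

The forecaster reasoned that the methoxy group on C5 would make C5 the carbon that bonds to C6 first, a mistaken premise, since that donor makes the far carbon, C9, the nucleophilic end of the diene. It thought the aldehyde carbon would be the more electrophilic end of the carbonyl and O8 the poorer partner for bond formation. The forecaster expected C9-O8 to stay behind C5-C6, with C5-C6 close to bonding distance at the transition state and C9-O8 still very open. The forecaster judged that the aldehyde would be only a moderate partner with no acid catalyst present, and it guessed the barrier from that. The forecaster concluded that the second bond would have scarcely started and the ring would be unclosed at the transition state, so that transition state should stand early on the path.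

Now for the calculation, beginning with the geometry. The optimised saddle point has C5-C6 at 2.06 Å at the transition state. The forecast of 2.05 Å for C5-C6 is 0.01 Å shorter than the calculated value and counts as a hit. The new bond to oxygen comes with C9-O8 at 1.95 Å. The forecast of 2.65 Å for C9-O8 is 0.70 Å longer than the calculated value. For scale, the computed structures also have C5-C6 at 1.54 Å at the product end of the path and C9-O8 at 1.41 Å.

How far have the bonds come? Bond orders are Wiberg bond orders in the IAO basis and charges are IAO charges, at B3LYP-D3(BJ)/def2-SVP. The saddle point carries C5-C6 with a bond order of 0.45 at the transition state and C9-O8 with a bond order of 0.42. In the diene chain the same structure has C4-C7 with a bond order of 1.46, C5-C4 with a bond order of 1.33 and C7-C9 with a bond order of 1.41. The carbonyl bond stands as C6-O8 with a bond order of 1.40. Along the whole step, the path runs in one stage, and along the path C5-C6 and C9-O8 change together. C5-C6 has covered 47% of the way to its product bond order at the transition state, and C9-O8 has covered 43% of the way to its product bond order. On average the two forming bonds stand at 45% of their change in bond order. As to the position of the transition state, the blind forecast that the transition state would be early does not hold: the transition state is central.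

The energy comes next. For the energies, what follows is electronic energy with zero-point energy at ωB97X-D/def2-TZVP on geometries from B3LYP-D3(BJ)/def2-SVP in the gas phase, with each barrier counted from the separated molecules, wherever nothing else is named. Across the whole step the calculation has a reaction energy of -16.6 kcal/mol between the separate, relaxed molecules of the two sides, in electronic energy with zero-point energy at ωB97X-D/def2-TZVP//B3LYP-D3(BJ)/def2-SVP in the gas phase. Between the separate partners, the gap from the HOMO of partner B to the LUMO of partner A at B3LYP-D3(BJ)/def2-SVP, 6.4 eV, is larger than the gap from the HOMO of partner A to the LUMO of partner B at B3LYP-D3(BJ)/def2-SVP, 4.7 eV. As for charge, partner A has given up 0.23 e of charge at the transition state, and partner B has taken up 0.23 e of charge at the transition state. The price of reaching the saddle point divides between the partners: the electronic distortion energy of partner B at B3LYP-D3(BJ)/def2-SVP in the gas phase, 15.7 kcal/mol, is smaller than that of partner A, 29.3 kcal/mol. The 29.3 kcal/mol of electronic energy to distort partner A, the 15.7 kcal/mol of electronic energy to distort partner B and the electronic interaction energy of -23.6 kcal/mol between them add up to the barrier of 21.4 kcal/mol in electronic energy above the separated molecules at B3LYP-D3(BJ)/def2-SVP in the gas phase. Continuum media enter next. At B3LYP-D3(BJ)/def2-SVP, in electronic energy, the SMD (solvation model based on density) continuum model of toluene in place of the gas phase raises the barrier, counted from the separated molecules, by 1.8 kcal/mol. At B3LYP-D3(BJ)/def2-SVP, in electronic energy, the SMD (solvation model based on density) continuum model of acetonitrile in place of the gas phase raises the barrier, counted from the separated molecules, by 3.1 kcal/mol. The height of the barrier remains the question asked at the start. The barrier in electronic energy with zero-point energy above the separated molecules in the gas phase, always with the saddle point and the minima on both sides as optimised at B3LYP-D3(BJ)/def2-SVP, comes to 23.7 kcal/mol at B3LYP-D3(BJ)/def2-SVP, 28.4 kcal/mol at B3LYP-D3(BJ)/def2-TZVP, 29.8 kcal/mol at M06-2X/def2-TZVP, 27.1 kcal/mol at ωB97X-D/def2-SVP and 31.4 kcal/mol at ωB97X-D/def2-TZVP. The blind forecast of 27.0 kcal/mol for the barrier in electronic energy with zero-point energy above the separated molecules at ωB97X-D/def2-TZVP//B3LYP-D3(BJ)/def2-SVP in the gas phase lies 4.4 kcal/mol under the calculated value.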